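A: Read the reactant `Brc1ccc([C:9]([O:8][CH2:1][CH:5]=[CH2:3])=[CH2:7])cc1` as drawn. O8 links an allyl group, C1 to C5 to C3, with a vinyl unit, C9 and its methylene C7. C9 also carries the para-bromophenyl ring. C3 and C7 are plain methylene ends.

B: And the product `Brc1ccc([C:9](=[O:8])[CH2:7][CH2:3][CH:5]=[CH2:1])cc1`?

A: C7-C3 forms and O8-C1 breaks. C9-O8 rises to a double bond, C1-C5 rises to a double bond. C7-C9 drops to a single bond, C5-C3 drops to a single bond. The reacting atoms form a ring of six atoms at the saddle point, a chair.

B: What would one say about the energies from the structures alone?

A: The forecaster reasoned that trading an enol ether for a ketone should release much energy. It reasoned that the aryl ring conjugated with the new carbonyl should add to that gain. For the climb, the forecaster thought that donation from the aryl ring at C9 should ease it against the bare ether. The remote bromine was expected to matter only slightly.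

B: Then fix a convention.

A: Here it is: unless something else is named, an energy here is an electronic energy at ωB97M-V/def2-TZVP on geometries from B3LYP-D3(BJ)/def2-SVP in the gas phase, and a barrier is counted from the reactant at its lowest located minimum. For this rearrangement the calculation finds a 29.3 kcal/mol barrier in electronic energy above the reactant at its lowest located minimum at ωB97M-V/def2-TZVP//B3LYP-D3(BJ)/def2-SVP in the gas phase.

B: Against the blind estimate?

A: The blind forecast of 27.0 kcal/mol for the barrier in electronic energy above the reactant at its lowest located minimum at ωB97M-V/def2-TZVP//B3LYP-D3(BJ)/def2-SVP in the gas phase came out 2.3 kcal/mol too low. On the energy of reaction: the blind forecast of -23.0 kcal/mol for the reaction energy in electronic energy between the separate, relaxed molecules of the two sides at ωB97M-V/def2-TZVP//B3LYP-D3(BJ)/def2-SVP in the gas phase came out 2.1 kcal/mol too low.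

B: Now change the kind of energy.

A: Adding vibrational zero-point terms leads to a 28.4 kcal/mol barrier in electronic energy with zero-point energy above the reactant at its lowest located minimum at ωB97M-V/def2-TZVP//B3LYP-D3(BJ)/def2-SVP in the gas phase. The enthalpy of activation is the gap in heat content between saddle point and reactant, thermal terms included. Its computed value is a 27.8 kcal/mol barrier in enthalpy above the reactant at its lowest located minimum at ωB97M-V/def2-TZVP//B3LYP-D3(BJ)/def2-SVP in the gas phase.

B: And the free energy?

A: The harmonic treatment yields a 29.7 kcal/mol barrier in free energy (harmonic, 1 atm) above the reactant at its lowest located minimum at ωB97M-V/def2-TZVP//B3LYP-D3(BJ)/def2-SVP in the gas phase. With the low modes handled differently one gets a 29.3 kcal/mol barrier in free energy (low modes after Grimme, 1 atm) above the reactant at its lowest located minimum at ωB97M-V/def2-TZVP//B3LYP-D3(BJ)/def2-SVP in the gas phase.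

B: Does the standard state matter?

A: At the other standard state the harmonic result is a 29.7 kcal/mol barrier in free energy (harmonic, 1 M) above the reactant at its lowest located minimum at ωB97M-V/def2-TZVP//B3LYP-D3(BJ)/def2-SVP in the gas phase.

B: Last, the other levels on the same geometries.

A: Keeping the structures of the saddle point and of the minima on both sides as B3LYP-D3(BJ)/def2-SVP gave them, the barrier in electronic energy above the reactant at its lowest located minimum in the gas phase is 24.1 kcal/mol at B3LYP-D3(BJ)/def2-SVP, 29.8 kcal/mol at M06-2X/def2-TZVP, 25.6 kcal/mol at PBE0-D3(BJ)/def2-TZVP and 29.3 kcal/mol at ωB97M-V/def2-TZVP. As shifts: set against B3LYP-D3(BJ)/def2-SVP, M06-2X/def2-TZVP//B3LYP-D3(BJ)/def2-SVP raises the barrier, counted from the reactant at its lowest located minimum, by 5.8 kcal/mol, both in electronic energy in the gas phase. Likewise, set against B3LYP-D3(BJ)/def2-SVP, PBE0-D3(BJ)/def2-TZVP//B3LYP-D3(BJ)/def2-SVP raises the barrier, counted from the reactant at its lowest located minimum, by 1.5 kcal/mol, both in electronic energy in the gas phase.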